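`Cl[C:7]1=[CH:5]C[CH:3]=[CH:6]1.C[CH:1]=[O:4]`

The question: what does replacing the methyl group on C1 of the aldehyde by a trifluoromethyl group do to the barrier of its cycloaddition with the chlorinated ring `ClC1=CCC=C1`?

The structures as drawn come first. The methyl member is `Cl[C:7]1=[CH:5]C[CH:3]=[CH:6]1.C[CH:1]=[O:4]>>C[C@@H:1]1[C@@H:3]2C[C@@H:5]([C:7](Cl)=[CH:6]2)[O:4]1`. The trifluoromethyl member has the aldehyde `[O:4]=[CH:1]C(F)(F)F` in place of `C[CH:1]=[O:4]`, and the ring partner stays the same. Two bonds form: C3-C1 and C5-O4. C1-O4, C3-C6 and C7-C5 each drop to a single bond, and C6-C7 rises to a double bond. C1 is the carbonyl carbon, and it carries one hydrogen, the oxygen O4 and the varied group. The varied group sits directly on an atom that gains a bond. O4 lies next to that atom. On the ring, C3 and C5 are the two diene ends, joined through the methylene carbon. The chlorine sits on C7, which is bonded to C5. The reacting atoms C1, O4, C5, C7, C6 and C3 form a ring of six atoms at the exo transition state.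

From these structures the forecaster reasoned that the trifluoromethyl group would pull electron density away from C1. It reasoned that this would make C1 more electrophilic and lower the empty orbital of the carbonyl. It thought that the methyl group would donate weakly and leave the carbonyl less willing to accept electrons. The forecaster expected the trifluoromethyl member to have the lower barrier, and it guessed a definite size for the gap between the two.

Barriers are counted from the separated molecules; unless something else is named they are given in electronic energy, in the gas phase, at ωB97M-V/def2-TZVP//B3LYP-D3(BJ)/def2-SVP. The blind forecast that the trifluoromethyl member would have the lower barrier holds: the barrier in electronic energy above the separated molecules at ωB97M-V/def2-TZVP//B3LYP-D3(BJ)/def2-SVP in the gas phase for the trifluoromethyl member, 14.4 kcal/mol, is lower than that for the methyl member, 24.1 kcal/mol. In the calculation, the barrier in electronic energy above the separated molecules at ωB97M-V/def2-TZVP//B3LYP-D3(BJ)/def2-SVP in the gas phase of the trifluoromethyl member lies 9.7 kcal/mol below that of the methyl member. For the size of that gap, the blind forecast of 6.0 kcal/mol for the gap by which the trifluoromethyl member would lie below the other, both barriers taken in electronic energy above the separated molecules at ωB97M-V/def2-TZVP//B3LYP-D3(BJ)/def2-SVP in the gas phase, came out 3.7 kcal/mol too small.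

The transition states are next, taken one bond at a time. Bond orders are Wiberg bond orders in the IAO basis and charges are IAO charges, at B3LYP-D3(BJ)/def2-SVP. The group stands on C1. The new bond at that atom is C3-C1. The optimised structures have 1.99 Å for C3-C1 and 2.05 Å for C5-O4 at the transition state of the methyl member, and 1.97 Å for C3-C1 and 2.15 Å for C5-O4 at the transition state of the trifluoromethyl member. The two members are about the same in the C3-C1 distance, the charge on C3, the charge on C5 and the charge on O4, all at the transition state.

The other new bond is C5-O4, which joins the carbonyl oxygen to the ring. Set side by side, C5-O4 at the transition state of the methyl member, 2.05 Å, is shorter than that bond at the transition state of the trifluoromethyl member, 2.15 Å. Taking the two new bonds within one member, at the transition state of the trifluoromethyl member, C3-C1 is further along than C5-O4. On the position of the saddle point along the path, the transition state is central in both members. The charge on C1, the atom that carries the varied group, comes next. The charge on C1 at the transition state of the trifluoromethyl member, 0.10 e, is more negative than that at the transition state of the methyl member, 0.16 e.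

The step ends in the bicyclic product, `C[C@H]1O[C@H]2C[C@@H]1C=C2Cl` for the methyl member and `FC(F)(F)[C@@H]1O[C@@H]2C[C@H]1C=C2Cl` for the trifluoromethyl member. Comparing the two sides of the step, the reaction energy in electronic energy between the separate, relaxed molecules of the two sides at ωB97M-V/def2-TZVP//B3LYP-D3(BJ)/def2-SVP in the gas phase for the methyl member, -11.0 kcal/mol, is higher than that for the trifluoromethyl member, -20.3 kcal/mol. A second pair of barriers completes the energies. The barrier in electronic energy above the separated molecules at B3LYP-D3(BJ)/def2-SVP in the gas phase for the methyl member, 20.5 kcal/mol, is higher than that for the trifluoromethyl member, 9.5 kcal/mol.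

Does the C5-O4 distance at the transition state go along with the barrier in this pair?

In this pair the lower barrier in electronic energy above the separated molecules at ωB97M-V/def2-TZVP//B3LYP-D3(BJ)/def2-SVP in the gas phase goes with the longer C5-O4 distance at the transition state.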